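`COC(=O)C[NH2+:1][BH3-:3].C1CC1[CH:7]=[O:9]`

Two bonds have to be made, H1-O9 and H3-C7, and two have to be broken, H1-N1 and B3-H3, in this reaction: `COC(=O)C[NH2+:1][BH3-:3].C1CC1[CH:7]=[O:9]>>COC(=O)C[NH:1][BH2:3].C1CC1[CH2:7][OH:9]`. The step drawn here, read from left to right, is a transfer of two hydrogens from an amine borane to a carbonyl group.

Take the left side as a bench chemist would, atom by atom. In the amine borane, N1 bears a positive formal charge and B3 a negative one. N1 carries H1, one further hydrogen and a methylene that leads to the ester group. B3 carries H3 and two further hydrogens. The other partner has a three-membered ring of carbons. That ring stands on C7, which carries one hydrogen and is double-bonded to O9.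

Now the right side. The former H3 is on C7, the former H1 is on O9, and C7-O9 drops to a single bond, so the carbonyl partner has become an alcohol with the ring intact. H3 travels from boron to carbon and H1 from nitrogen to oxygen. The amine borane hands over two hydrogens and the carbonyl partner takes up both. The other product keeps the link between N1 and B3, and the ester group is drawn alike on both sides. Neither N1 nor B3 shows a formal charge there.

From here on, unless the sentence names something else, read every energy as electronic energy at B3LYP-D3(BJ)/def2-SVP in the gas phase and every barrier as measured from the complex of the two partners. The bond orders are of Wiberg's kind, in the IAO basis.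

Take the two travelling hydrogens, H1 and H3, and the four bonds they belong to. In the calculation, once 1% of the stretch of the path in which the bonds change lies behind, the electronic energy at B3LYP-D3(BJ)/def2-SVP in the gas phase has come to 8.5 kcal/mol above the complex of the two partners; H1-O9 measures 1.68 Å (bond order 0.10), H3-C7 measures 1.97 Å (0.07), H1-N1 measures 1.04 Å (0.79), B3-H3 measures 1.23 Å (0.89).

Where does the transition state lie? The transition state is reached at 39% of the stretch of the path in which the bonds change.

How high is the barrier for moving H3 and H1? The calculation gives a 15.7 kcal/mol barrier at B3LYP-D3(BJ)/def2-SVP in the gas phase, in electronic energy, above the complex of the two partners. The same climb in a second calculation comes to a 19.1 kcal/mol barrier at ωB97M-V/def2-TZVP//B3LYP-D3(BJ)/def2-SVP in the gas phase, in electronic energy, above the complex of the two partners.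

Is this transition state early or late by bond order? The four forming and breaking bonds have made 39% of their change in bond order at the transition state, on average: by that measure (under 40% early, over 60% late) it is early; where it lies on the way, in per cent of the stretch, is another measure. The path has a single stage.

Turn now to O9 and C7, the atoms that receive H1 and H3. Along the computed path, once 51% of the stretch of the path in which the bonds change lies behind, the electronic energy at B3LYP-D3(BJ)/def2-SVP in the gas phase has come to 9.2 kcal/mol above the complex of the two partners; H1-O9 measures 1.04 Å (bond order 0.63), H3-C7 measures 1.20 Å (0.67), H1-N1 measures 1.44 Å (0.25), B3-H3 measures 1.52 Å (0.27).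

Note that the point at 51% of that stretch is not the path's end: its energy stands 26.0 kcal/mol above the minimum at the product end of the path. The full step carries a -16.8 kcal/mol reaction energy at B3LYP-D3(BJ)/def2-SVP in the gas phase, in electronic energy, between the minima at the two ends of the path.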